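A: Take the position of a forecaster who had only the drawings: the reactant `C[C:9](=O)/[C:6](O)=[C:5](/C)[O:7]O`, the products `C[C:5]#[C:6]O` and `C[C:9](=O)[O:7]O`, and the list of bonds that change. It saw no length, no bond order and no energy.

B: Then read me the drawings before anything else.

A: In the reactant C9 is the acetyl carbon and is bonded to C6. C6 bears a hydroxyl group and is double-bonded to C5. C5 carries a methyl group and O7, the inner oxygen of the hydroperoxy group. Between the reactant and the products C9-O7 forms, C6-C9 breaks and C5-O7 breaks. The drawn double bond between C5 and C6 is a triple bond in the alkyne product. The reacting atoms C5, C6, C9 and O7 make a ring of four atoms at the transition state.

B: How did the forecaster get from there to a barrier?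

A: The forecaster reasoned that two strong bonds are given up while only one new bond is made. It thought that the triple bond would pay back only part of that cost. The forecaster argued that orbitals should align poorly around a square of four atoms. It also thought that conjugation of the enol with the ketone would stabilise the reactant and would add to the climb. From these points it expected a high barrier.

B: And the look of the transition state?

A: The forecaster expected a costly reaction, so the transition state should be late. It pictured C5-O7 as stretched a good deal beyond a normal bond length. The forecaster expected C9-O7 to be like a long single bond.

The RGD1 data set reports no path followed from this saddle point at a DFT level; it assigned the saddle point to this reaction with a trained classifier. The saddle point and the energies are the set's: electronic energies at B3LYP-D3/TZVP in the gas phase, each side as the set optimised it, each molecule on its own. Ours, at B3LYP-D3(BJ)/def2-SVP on the set's geometries, are the bond orders (Wiberg, IAO basis) and the IAO charges.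

B: Begin with the geometry, then. What stands between C9 and O7?

A: The optimised saddle point has a C9-O7 distance of 1.58 Å at the transition state. On this distance, the forecast of 1.85 Å for C9-O7 came out 0.27 Å too long.

B: Now the bond from O7 to the alkene carbon.

A: There the structure shows a C5-O7 distance of 2.21 Å. The forecast of 2.05 Å for C5-O7 came out 0.16 Å too short.

B: The carbon-carbon bond had no guessed length. What does it look like?

A: The same structure carries a C6-C9 distance of 1.65 Å. In bond orders, the bond order of C5-O7 at the transition state, 0.19, is smaller than that of C6-C9, 0.68. The bond that closes the ring has a bond order of 0.68 for C9-O7 at the transition state, and the alkene bond has a bond order of 1.95 for C6-C5.

B: How far has each of the three come, as a share of its own change?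

A: For the two bonds at O7: C5-O7 stands at 81% of its change in bond order, and C9-O7 stands at 62% of its change in bond order. For the acetyl link, C6-C9 stands at 33% of its change in bond order. Averaged, the three forming and breaking bonds have made 59% of their change in bond order on average.

B: What does that make of the position of the transition state?

A: The blind forecast that the transition state would be late does not hold: the transition state is central.

B: Then the energies. What do the two products cost?

A: The calculation finds a 35.8 kcal/mol reaction energy. For the way back there is a reverse barrier above the separate products that comes to 39.4 kcal/mol.

B: And the forward climb?

A: The computed energies give a barrier above the reactant that comes to 75.3 kcal/mol. Against that figure, the blind forecast of 46.0 kcal/mol for the barrier came out 29.3 kcal/mol too low.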